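The bonds to be made and broken are read from the drawn reaction: `O=[C:8]=[CH:4]/[CH:7]=[CH:1]\[CH:2]=[CH:5]/C1CCC1>>O=[C:8]1[CH:4]=[CH:7][CH:1]=[CH:2][C@H:5]1C1CCC1`. As drawn, from left to right, this step is a six-electron ring closure of a dienylketene to a cyclohexa-2,4-dienone. The new bond is C8-C5, and no bond breaks. The reactant is an open chain of six carbons. At one end stands C8, the ketene carbon, doubly bonded to oxygen and to C4; at the other end stands C5, which carries one hydrogen and a cyclobutyl group. Between them lie C4, C7, C1 and C2, with C7-C1 and C2-C5 drawn as double bonds, and the C7-C1 double bond is drawn with C4 and C2 cis to each other. In the product, C8-C4, C7-C1 and C2-C5 each drop to a single bond, and C4-C7 and C1-C2 each rise to a double bond. C8 is now a ring ketone carbon, bonded to C4 and C5 as well as to its oxygen. C5 is a stereocentre, drawn as one configuration, and its four substituents are hydrogen, the cyclobutyl group, C2 and C8. As its zero a barrier has the minimum at the reactant end of the path; no structure was relaxed in a solvent model: each such model acts on the gas-phase geometries as they are; the barriers told here are electronic energies, all at B3LYP-D3(BJ)/def2-SVP. This step's barrier is 11.3 kcal/mol in the gas phase and 11.1 kcal/mol in a conductor-like polarizable continuum model of acetonitrile: the change of medium shifts the barrier by -0.2 kcal/mol. Across the 67 steps counted in this class, the same change of medium shifts the barrier by -0.4 kcal/mol in the median, and by -0.5 kcal/mol to -0.1 kcal/mol in eight of ten; this step is one of the counted; it lies within that span. For a further step that belongs to this class, to get the barrier in the conductor-like model of acetonitrile, take 0.4 kcal/mol off the one in the gas phase; the margin that goes with the estimate is 0.3 kcal/mol, the farthest that the span runs from its median; such a margin leaves the continuum model's own error aside; at 0.3 kcal/mol the margin is over half of the median's 0.4 kcal/mol: the rule says which way the barrier shifts rather than how far. Worked through for this step, 11.3 kcal/mol less 0.4 kcal/mol equals 10.9 kcal/mol, beside 11.1 kcal/mol computed in the conductor-like model of acetonitrile, and that leaves 0.2 kcal/mol, inside the margin; with nothing taken off the gap would be the same, 0.2 kcal/mol.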